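`COC(=O)C[N+:7](=[CH2:1])[O-:6].FC(F)[C:2]#[CH:8]>>COC(=O)C[N:7]1[CH2:1][C:2](C(F)F)=[CH:8][O:6]1`

`CC[N+:7](=[CH2:1])[O-:6].FC(F)[C:2]#[CH:8]>>CC[N:7]1[CH2:1][C:2](C(F)F)=[CH:8][O:6]1`

Each of the two reactions drawn here, read from left to right, is a 1,3-dipolar cycloaddition of a nitrone to an alkyne.

In both reactions the alkyne is the same, and so is the nitrone core. The alkyne is a three-carbon molecule with a terminal carbon, C8, bearing hydrogen, and an inner carbon, C2, bearing the difluoromethyl group. The nitrone has a methylene end, C1, double-bonded to N7, which carries a formal positive charge, and O6 sits on N7 with a formal negative charge. Two bonds form in each case: C1-C2 joins the methylene end to the inner alkyne carbon, and O6-C8 joins the oxygen to the terminal alkyne carbon. No bond breaks outright. C1-N7 drops to a single bond, and C2-C8, a triple bond in the alkyne, is a double bond in the product. The one group that is changed sits on N7: a two-carbon ethyl chain in the ethyl member, and in the (methoxycarbonyl)methyl member a methylene carrying the ester group. N7 takes no new bond itself; it is the direct neighbour of C1 and of O6, which each do. Each product is a neutral ring of five atoms, N7, C1, C2, C8 and O6, with the difluoromethyl group on C2 and the changed group on N7.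

The energies at both levels rest on the geometries optimised at B3LYP-D3(BJ)/def2-SVP; for either member a barrier is the height above the separated molecules; which barrier is the lower is said only for gaps over 1.0 kcal/mol; every barrier below is an electronic energy in the gas phase.

At M06-2X/def2-TZVP the barrier is 8.2 kcal/mol for the (methoxycarbonyl)methyl member and 9.6 kcal/mol for the ethyl member: the (methoxycarbonyl)methyl member has the lower barrier, by 1.4 kcal/mol.

At ωB97M-V/def2-TZVP the calculation gives 7.5 kcal/mol for the (methoxycarbonyl)methyl member and 9.1 kcal/mol for the ethyl member: the two lie 1.6 kcal/mol apart, and the (methoxycarbonyl)methyl member has the lower barrier.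

From M06-2X/def2-TZVP to ωB97M-V/def2-TZVP the (methoxycarbonyl)methyl member's barrier moves by -0.7 kcal/mol and the ethyl member's by -0.5 kcal/mol; taken as the ethyl member's barrier less the (methoxycarbonyl)methyl member's, the gap is +1.4 kcal/mol at M06-2X/def2-TZVP and +1.6 kcal/mol at ωB97M-V/def2-TZVP, a move of 0.2 kcal/mol.

Across 292 counted pairs of 296 reactions in this class, the sizes of the moves have these medians: 1.2 kcal/mol for a barrier, 0.2 kcal/mol for a gap; for eight of ten gaps the move is 0.3 kcal/mol or less; counted over the 196 pairs whose gap is called at M06-2X/def2-TZVP: the same order at ωB97M-V/def2-TZVP in 182, the other order in none, too close to call in 14; this pair is one of those counted.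

As for a further pair of this class, the gap at ωB97M-V/def2-TZVP is estimated as the gap at M06-2X/def2-TZVP, plus or minus 0.3 kcal/mol in eight cases of ten; a single barrier is another matter: its median move, 1.2 kcal/mol, is at least twice the gap's, 0.2 kcal/mol; how true either level is lies outside these numbers.

The gap of this pair moves by 0.2 kcal/mol, which lies within the 0.3 kcal/mol that covers eight cases of ten; the pair's order holds: the (methoxycarbonyl)methyl member has the lower barrier at M06-2X/def2-TZVP and at ωB97M-V/def2-TZVP.

How often such an estimate holds was counted on some computed cases of the class; for further cases it may hold less often.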